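Two molecules meet in `[CH3:7][OH:9].CC(C)[N:5]=[CH2:2]>>[CH2:7]=[O:9].CC(C)[NH:5][CH3:2]`. On C7 sit the hydroxyl oxygen O9 and three hydrogens, among them H7, and O9 carries H9. N5 carries an isopropyl group and is double-bonded to C2, a methylene end with two hydrogens. The bonds H7-C7 and O9-H9 break, while H7-C2 and H9-N5 form. C7-O9 rises to a double bond and C2-N5 drops to a single bond. As drawn, from left to right, this step is an uncatalysed transfer of two hydrogens from an alcohol to an imine.

From the structures one would expect a costly transfer, because two strong bonds would have to stretch at the same time. The forecaster reasoned that the moving hydride-like hydrogen would bridge two carbons of no special electrophilic or nucleophilic character. No acid or metal would be there to polarise the partners. The isopropyl group was thought to make N5 a somewhat better proton acceptor. It should shield the imine only modestly. For the overall balance the forecaster reasoned that the two halves would nearly cancel. The forecaster judged that the imine reduction would be slightly the larger term because the carbon-nitrogen double bond would be weaker than the new carbon-oxygen double bond. Alkyl substitution on nitrogen should stabilise the imine a little and trim the exothermicity. The forecaster concluded that the step would run downhill.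

For the numbers below, the level is ωB97M-V/def2-TZVP//B3LYP-D3(BJ)/def2-SVP in the gas phase and the energies are given in electronic energy, unless something else is named; a barrier is counted from the separated molecules. On the height of the saddle point, the blind forecast of 38.0 kcal/mol for the barrier in electronic energy above the separated molecules at ωB97M-V/def2-TZVP//B3LYP-D3(BJ)/def2-SVP in the gas phase came out 7.9 kcal/mol too high. The calculation finds a barrier of 30.1 kcal/mol in electronic energy above the separated molecules at ωB97M-V/def2-TZVP//B3LYP-D3(BJ)/def2-SVP in the gas phase. Next in line stands a barrier of 28.9 kcal/mol in electronic energy with zero-point energy above the separated molecules at ωB97M-V/def2-TZVP//B3LYP-D3(BJ)/def2-SVP in the gas phase. After it comes a barrier of 27.7 kcal/mol in enthalpy above the separated molecules at ωB97M-V/def2-TZVP//B3LYP-D3(BJ)/def2-SVP in the gas phase.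

The free energy of activation is the difference in Gibbs energy between the transition state and the chosen starting point, the quantity that enters the rate constant of transition-state theory. The computed value is a barrier of 40.9 kcal/mol in free energy (harmonic, 1 atm) above the separated molecules at ωB97M-V/def2-TZVP//B3LYP-D3(BJ)/def2-SVP in the gas phase. A separate treatment of the low modes yields a barrier of 41.2 kcal/mol in free energy (low modes after Grimme, 1 atm) above the separated molecules at ωB97M-V/def2-TZVP//B3LYP-D3(BJ)/def2-SVP in the gas phase. The other standard state gives a barrier of 39.0 kcal/mol in free energy (harmonic, 1 M) above the separated molecules at ωB97M-V/def2-TZVP//B3LYP-D3(BJ)/def2-SVP in the gas phase. Both changes at once yield a barrier of 39.3 kcal/mol in free energy (low modes after Grimme, 1 M) above the separated molecules at ωB97M-V/def2-TZVP//B3LYP-D3(BJ)/def2-SVP in the gas phase.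

A second zero yields a barrier of 38.7 kcal/mol in electronic energy above the complex of the two partners at ωB97M-V/def2-TZVP//B3LYP-D3(BJ)/def2-SVP in the gas phase. For the same zero the calculation also has a barrier of 38.4 kcal/mol in free energy (harmonic, 1 M) above the complex of the two partners at ωB97M-V/def2-TZVP//B3LYP-D3(BJ)/def2-SVP in the gas phase. The distance between the two zeros is a number of its own. Counted from the complex of the two partners the barrier in electronic energy at B3LYP-D3(BJ)/def2-SVP in the gas phase is 13.1 kcal/mol higher than counted from the separated molecules. Keep basis-set superposition in mind: with a double-zeta basis, partners that sit close use each other's basis functions, so the complex and the saddle point both come out a few kcal/mol too low relative to the separated molecules.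

The last question is where the step leads. Regarding the balance of the two sides, the blind forecast of -4.0 kcal/mol for the reaction energy in electronic energy between the separate, relaxed molecules of the two sides at ωB97M-V/def2-TZVP//B3LYP-D3(BJ)/def2-SVP in the gas phase came out 2.0 kcal/mol too low, which counts as a hit. The step comes with a reaction energy in electronic energy between the separate, relaxed molecules of the two sides at ωB97M-V/def2-TZVP//B3LYP-D3(BJ)/def2-SVP in the gas phase that comes to -2.0 kcal/mol. The path itself has a reaction energy in electronic energy between the minima at the two ends of the path at ωB97M-V/def2-TZVP//B3LYP-D3(BJ)/def2-SVP in the gas phase that comes to 4.3 kcal/mol. The same path shows a reaction energy in electronic energy between the minima at the two ends of the path at B3LYP-D3(BJ)/def2-SVP in the gas phase that comes to 4.3 kcal/mol.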